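`C/[C:10](O[CH:7]=[O:5])=[C:9](\N)[OH:3].[CH4:6]`

Bonds, then everything else. C10-H6 forms, C7-C6 forms and O5-H3 forms. C6-H6 breaks and O3-H3 breaks. That makes three bonds made and two bonds broken, all within one step.

Now I place them on the structures. One reactant is `C/[C:10](O[CH:7]=[O:5])=[C:9](\N)[OH:3]`, the other is methane, `[CH4:6]`. Methane gives up H6 and keeps the rest of itself as the methyl group on C6. H6 goes to C10, the alkene carbon that carries a methyl group and the formate oxygen. C6 goes to C7, the formyl carbon. C7-O5 drops to a single bond, and O5 needs a hydrogen. It takes H3 from O3, the hydroxyl oxygen on C9. C9-O3 rises to a double bond. C10-C9 drops to a single bond. What remains is an amide at C9 and a new hydroxyl group at C7: `C[CH:10](O[CH:7]([OH:5])[CH3:6])[C:9](N)=[O:3]`.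

I trace the reacting atoms round at the saddle point: C10, H6, C6, C7, O5, H3, O3, C9, and back to C10. That is a ring of eight atoms.

The geometries come from B3LYP-D3(BJ)/def2-SVP. Every other level is a single point on those same optimised structures.

My questions are these. How high is the barrier at the geometry's own level? What does each other level give? What does the dispersion term contribute? By how much does each triple-zeta level differ from the geometry's own?

I need a convention for the energies: barriers are counted from the separated molecules; unless something else is named they are given in electronic energy, in the gas phase, at B3LYP-D3(BJ)/def2-SVP.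

I take the barriers one level after another: with the saddle point and the minima on both sides kept as optimised at B3LYP-D3(BJ)/def2-SVP, the barrier in electronic energy above the separated molecules in the gas phase comes to 49.2 kcal/mol at B3LYP-D3(BJ)/def2-SVP, 53.8 kcal/mol at B3LYP/def2-SVP, 55.5 kcal/mol at M06-2X/def2-TZVP and 55.2 kcal/mol at ωB97M-V/def2-TZVP.

Next I isolate the dispersion term, where at B3LYP-D3(BJ)/def2-SVP, in electronic energy, the D3(BJ) dispersion term lowers the barrier, counted from the separated molecules, by 4.6 kcal/mol.

Then the shifts, in the same order of levels. For the M06-2X single point, set against B3LYP-D3(BJ)/def2-SVP, M06-2X/def2-TZVP//B3LYP-D3(BJ)/def2-SVP raises the barrier, counted from the separated molecules, by 6.3 kcal/mol, both in electronic energy in the gas phase.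

The remaining level closes the list: set against B3LYP-D3(BJ)/def2-SVP, ωB97M-V/def2-TZVP//B3LYP-D3(BJ)/def2-SVP raises the barrier, counted from the separated molecules, by 6.1 kcal/mol, both in electronic energy in the gas phase.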